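The bonds to be made and broken are named by the atom labels of the reaction as drawn: `[H]/[N:2]=[C:8](\C)[C:5](=O)[O:7]N>>C[C:8]1([O:7]N)[NH:2][C:5]1=O`. What changes in this step is this: a carbon-nitrogen bond forms, a carbon-oxygen bond forms, a carbon-oxygen bond breaks and a carbon-nitrogen double bond becomes a single bond; the class of this step holds steps that start from one molecule, taken from a public data set and computed anew, that share one pattern of such changes with it. The sorting looks at the changing bonds and at which of them share an atom, at nothing beyond in the molecule; the members hold up to 9 non-hydrogen atoms.

The reactant is an open chain. N2 is an imine nitrogen with one hydrogen and a double bond to C8. C8 bears a methyl group and the carbonyl carbon C5. Besides its carbonyl oxygen, C5 bears O7, and the chain ends in an amino group on O7. Two bonds form and one breaks. C5-N2 forms between the imine nitrogen and the carbonyl carbon. C5-O7 breaks at the acyl carbon. C8-O7 forms at the former imine carbon. C8-N2 drops to a single bond. At the saddle point the reacting atoms C5, N2, C8 and O7 make a ring of four atoms. The product is an aziridinone, and its new feature is a ring of three atoms: C5, C8 and N2. In this ring C8 is a saturated carbon with the methyl group and the aminooxy group, N2 bears its hydrogen, and C5 is the ring's carbonyl carbon.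

Gas phase, electronic energies, barriers from the minimum at the reactant end of the path; the geometries come from B3LYP-D3(BJ)/def2-SVP. This step's barrier is 78.2 kcal/mol at B3LYP-D3(BJ)/def2-SVP and 81.5 kcal/mol at ωB97M-V/def2-TZVP: it moves by +3.3 kcal/mol. Over 74 steps of the class, computed alike, that change has a median of +0.9 kcal/mol; its middle eight tenths run from -3.3 kcal/mol to +3.1 kcal/mol: this step lies over the upper end of that span. Here the allowance outweighs the class's median move, +0.9 kcal/mol; the barrier at ωB97M-V/def2-TZVP of a next step computed alike is estimated by its barrier at B3LYP-D3(BJ)/def2-SVP with the class's median added, give or take 4.2 kcal/mol: of the steps counted, eight of ten or more bear that out. If nothing is added, this step's barrier at B3LYP-D3(BJ)/def2-SVP is 3.3 kcal/mol off the one at ωB97M-V/def2-TZVP; adding the median gives 79.1 kcal/mol and leaves 2.4 kcal/mol: within the allowance; the allowance is the greater distance from the median to an end of the span, so a step past the end nearer the median may still lie within it. The 74 steps counted include this step.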